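`C1C[C:5](=[CH2:1])[C:3]1=[CH2:9].FC(F)C[CH:6]=[O:8]`

Two methylene ends, C1 and C9, sit on C5 and C3, neighbouring atoms of the four-membered ring in `C=C1CCC1=C`. The other partner, `[O:8]=[CH:6]CC(F)F`, is an aldehyde: C6 carries the oxygen O8 and a methylene, and next to that methylene stands a difluoromethyl group. The reaction as drawn is `C1C[C:5](=[CH2:1])[C:3]1=[CH2:9].FC(F)C[CH:6]=[O:8]>>FC(F)C[C@H:6]1[CH2:9][C:3]2=[C:5](CC2)[CH2:1][O:8]1`.

What changes between the two sides? Two bonds form, C9-C6 and C1-O8. C6-O8 drops to a single bond, C9-C3 and C5-C1 drop to single bonds, and C3-C5 rises to a double bond. The product, `FC(F)C[C@H]1CC2=C(CC2)CO1`, has a new six-membered ring fused to the four-membered one.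

The step drawn here, read from left to right, is a hetero-Diels-Alder reaction of a diene with a heterodienophile.

What might one anticipate from these structures? The forecaster reasoned that the four-membered ring would keep C1 and C9 ready at no conformational cost. It reasoned that an aldehyde should be a weaker partner than an alkene. The forecaster thought the two fluorines would make C6 somewhat more electrophilic. The forecaster expected a barrier above the one an activated all-carbon partner would face. For the overall energy, the forecaster reasoned that two new sigma bonds would replace a carbon-oxygen pi bond and a carbon-carbon pi bond. It also reasoned that moving the double bond into the ring should help. The forecaster expected a clearly energy-releasing step.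

How high is the barrier? Unless something else is named, an energy here is an electronic energy at ωB97M-V/def2-TZVP on geometries from B3LYP-D3(BJ)/def2-SVP in the gas phase and a barrier is counted from the separated molecules. The calculation arrives at a barrier that comes to 23.2 kcal/mol in electronic energy above the separated molecules at ωB97M-V/def2-TZVP//B3LYP-D3(BJ)/def2-SVP in the gas phase. The blind forecast of 27.0 kcal/mol for the barrier in electronic energy above the separated molecules at ωB97M-V/def2-TZVP//B3LYP-D3(BJ)/def2-SVP in the gas phase proved 3.8 kcal/mol too high.

Where does the count begin? The reactant end of the path is a complex of the two partners, and that minimum is a second starting point. From it the step shows a barrier that comes to 29.2 kcal/mol in electronic energy above the complex of the two partners at ωB97M-V/def2-TZVP//B3LYP-D3(BJ)/def2-SVP in the gas phase. Counted from the complex of the two partners the barrier in electronic energy at B3LYP-D3(BJ)/def2-SVP in the gas phase is 8.0 kcal/mol higher than counted from the separated molecules. One caution: in a basis of this size each partner borrows the other's basis functions once the two are close, which lowers the complex and the transition state by a few kcal/mol against the separated molecules (basis-set superposition).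

What does the method do, with the structures left as they are? On the geometries optimised at B3LYP-D3(BJ)/def2-SVP, the saddle point's and those of the minima on both sides, the barrier in electronic energy above the separated molecules in the gas phase comes to 18.1 kcal/mol at B3LYP-D3(BJ)/def2-SVP, 17.2 kcal/mol at B3LYP-D3(BJ)/6-31G(d), 21.4 kcal/mol at M06-2X/6-311+G(d,p), 15.7 kcal/mol at PBE0-D3(BJ)/def2-SVP and 23.2 kcal/mol at ωB97M-V/def2-TZVP. Each of the other methods can be set against the method of the geometries. Take the first of them: from B3LYP-D3(BJ)/def2-SVP to B3LYP-D3(BJ)/6-31G(d)//B3LYP-D3(BJ)/def2-SVP the barrier, counted from the separated molecules, moves by 0.9 kcal/mol: the two values count as about the same; both barriers are in electronic energy in the gas phase. In the second case, from B3LYP-D3(BJ)/def2-SVP to M06-2X/6-311+G(d,p)//B3LYP-D3(BJ)/def2-SVP the barrier, counted from the separated molecules, rises by 3.3 kcal/mol; both barriers are in electronic energy in the gas phase. In the third, from B3LYP-D3(BJ)/def2-SVP to PBE0-D3(BJ)/def2-SVP//B3LYP-D3(BJ)/def2-SVP the barrier, counted from the separated molecules, falls by 2.4 kcal/mol; both barriers are in electronic energy in the gas phase.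

What does a surrounding continuum do? Each of the two media comes with two models. Going from the gas phase to a conductor-like polarizable continuum model of toluene at B3LYP-D3(BJ)/def2-SVP, in electronic energy, moves the barrier, counted from the separated molecules, by 0.9 kcal/mol: the two values count as about the same, and going from the gas phase to the SMD (solvation model based on density) continuum model of toluene at B3LYP-D3(BJ)/def2-SVP, in electronic energy, moves the barrier, counted from the separated molecules, by 0.7 kcal/mol: the two values count as about the same. The other medium gives a second pair of answers: going from the gas phase to a conductor-like polarizable continuum model of acetonitrile at B3LYP-D3(BJ)/def2-SVP, in electronic energy, raises the barrier, counted from the separated molecules, by 1.6 kcal/mol, and going from the gas phase to the SMD (solvation model based on density) continuum model of acetonitrile at B3LYP-D3(BJ)/def2-SVP, in electronic energy, raises the barrier, counted from the separated molecules, by 1.4 kcal/mol.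

Where does the step lead? The calculation reaches a reaction energy that comes to -25.2 kcal/mol in electronic energy between the separate, relaxed molecules of the two sides at ωB97M-V/def2-TZVP//B3LYP-D3(BJ)/def2-SVP in the gas phase. The blind forecast of -21.0 kcal/mol for the reaction energy in electronic energy between the separate, relaxed molecules of the two sides at ωB97M-V/def2-TZVP//B3LYP-D3(BJ)/def2-SVP in the gas phase proved 4.2 kcal/mol too high. The path has a reaction energy that comes to -18.5 kcal/mol in electronic energy between the minima at the two ends of the path at ωB97M-V/def2-TZVP//B3LYP-D3(BJ)/def2-SVP in the gas phase. The step also shows a reaction energy that comes to -15.5 kcal/mol in electronic energy between the minima at the two ends of the path at B3LYP-D3(BJ)/def2-SVP in the gas phase.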